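Let us put the step on the board: `CNC(=O)[c:11]1[n:3][n:4][cH:5][n:8][n:7]1.C[C:1]#[CH:9]>>CNC(=O)[C@@:11]12[N:3]=[N:4][C@@H:5]([N:8]=[N:7]1)[CH:9]=[C:1]2C`.

The forecaster thought that the six-membered ring on the left should be a strongly electron-deficient partner with a low-lying acceptor orbital. That ring carries a carboxamide group on C11 and a hydrogen on C5. The alkyne on the right carries a methyl group on C1 and a hydrogen on C9. The forecaster reasoned that the amide should pull further electron density out of the ring and lower the acceptor orbital again. It reasoned that the methyl should raise the donor orbital of the alkyne. The forecaster argued that both effects should lower the barrier relative to the parent partners. Yet the forecaster judged that an alkyne should remain a less reactive partner, and it assumed that giving up the electron-poor ring system should cost something. The forecaster reasoned from these opposing effects to a single figure for the electronic barrier.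

Two bonds must form, C11-C1 and C5-C9. What should those two contacts look like at the transition state? The forecaster reasoned that the terminal carbon C9 should carry the larger donor coefficient and that C5, with only a hydrogen, should be the easier atom to reach. It expected C5-C9 to be the shorter contact. The forecaster thought that C11-C1 should stay the longer one, joining as it would the amide-bearing ring carbon to the methyl-bearing alkyne carbon. The forecaster reasoned that a strongly downhill step should reach its transition state early, with both forming bonds still long.

As drawn, from left to right, this step is a Diels-Alder reaction of an azine with an alkyne.

Partner A is `CNC(=O)[c:11]1[n:3][n:4][cH:5][n:8][n:7]1`, which bears N3, N4, C5, N7, N8 and C11, and partner B is `[CH:9]#[C:1]C`, which bears C1 and C9.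

Now we turn to the calculation and follow the two molecules as they approach each other. Along the way the path runs in one stage. The saddle point carries a single imaginary frequency of 469i cm-1. How is that motion shared between the two new bonds? Of the stretching of the two forming bonds in the imaginary mode, C11-C1 makes up 31%; of the stretching of the two forming bonds in the imaginary mode, C5-C9 makes up 69%.

We take the contact at the amide-bearing carbon and measure it in the optimised structure, which has C11-C1 measuring 2.40 Å at the transition state. The forecast of 2.38 Å for C11-C1 turned out 0.02 Å too short, which counts as a hit. At the opposite end of the ring the same structure has C5-C9 measuring 2.04 Å. The forecast of 2.15 Å for C5-C9 turned out 0.11 Å too long, which counts as a hit. For scale, we write beside these C11-C1 measuring 1.50 Å at the product end of the path and C5-C9 measuring 1.49 Å.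

Next comes the bonding. By bond order is meant the Wiberg bond order in the IAO basis, by charge the IAO charge, at B3LYP-D3(BJ)/def2-SVP. How far have the two forming bonds come? At the saddle point we read C11-C1 with a bond order of 0.23 at the transition state and C5-C9 with a bond order of 0.39. C11-C1 has made 23% of its change in bond order, and C5-C9 has made 38% of its change in bond order. On average the two forming bonds stand at 30% of their change in bond order. The blind forecast that the transition state would be early holds: the transition state is early.

The new bonds are only part of the change on the board. In the product, N3-N4 and N7-N8 are drawn as double bonds. C1-C9 is drawn triple on the left and double on the right. At the saddle point we have N7-N8 with a bond order of 1.61 at the transition state, N3-N4 with a bond order of 1.57 and C1-C9 with a bond order of 2.46.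

Does charge pass between the two molecules on the way up? Partner A has taken up 0.15 e of charge at the transition state, and partner B has given up 0.15 e of charge at the transition state.

Now the frontier orbitals. For the ring we write down the HOMO of partner A at -6.9 eV at B3LYP-D3(BJ)/def2-SVP and the LUMO of partner A at -3.4 eV at B3LYP-D3(BJ)/def2-SVP. For the alkyne we write down the HOMO of partner B at -7.3 eV at B3LYP-D3(BJ)/def2-SVP and the LUMO of partner B at 1.3 eV at B3LYP-D3(BJ)/def2-SVP. Pairing them across the two molecules, the gap from the HOMO of partner A to the LUMO of partner B at B3LYP-D3(BJ)/def2-SVP, 8.2 eV, is larger than the gap from the HOMO of partner B to the LUMO of partner A at B3LYP-D3(BJ)/def2-SVP, 3.9 eV.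

That brings us to the energies. Here the level is ωB97M-V/def2-TZVP//B3LYP-D3(BJ)/def2-SVP in the gas phase, energies are told in electronic energy and a barrier is measured from the separated molecules, save where something else is named. Over the whole step the calculation arrives at a reaction energy that comes to -42.0 kcal/mol in electronic energy between the separate, relaxed molecules of the two sides at ωB97M-V/def2-TZVP//B3LYP-D3(BJ)/def2-SVP in the gas phase.

What does it cost to bend the two molecules into their saddle-point shapes, and what do they give back to each other there? The 18.5 kcal/mol of electronic energy to distort partner A, the 11.1 kcal/mol of electronic energy to distort partner B and the electronic interaction energy of -20.2 kcal/mol between them add up to the barrier of 9.4 kcal/mol in electronic energy above the separated molecules at B3LYP-D3(BJ)/def2-SVP in the gas phase.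

Last comes the climb itself, which we write out level by level. Keeping the structures of the saddle point and of the minima on both sides as B3LYP-D3(BJ)/def2-SVP gave them, the barrier in electronic energy above the separated molecules in the gas phase is 9.4 kcal/mol at B3LYP-D3(BJ)/def2-SVP, 8.0 kcal/mol at B3LYP-D3(BJ)/6-31G(d), 10.8 kcal/mol at M06-2X/6-31G(d), 14.7 kcal/mol at ωB97X-D/6-311+G(d,p) and 14.5 kcal/mol at ωB97M-V/def2-TZVP. The blind forecast of 18.0 kcal/mol for the barrier in electronic energy above the separated molecules at ωB97M-V/def2-TZVP//B3LYP-D3(BJ)/def2-SVP in the gas phase turned out 3.5 kcal/mol too high.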